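`C[C:2](=[O:6])[C:9](C(F)(F)F)=[C:4]=[O:7].[CH:3]#[CH:1]>>C[c:2]1[o:6][cH:3][cH:1][c:4](=[O:7])[c:9]1C(F)(F)F`

`C[C:2](=[O:6])[C:9](C1CCCC1)=[C:4]=[O:7].[CH:3]#[CH:1]>>C[c:2]1[o:6][cH:3][cH:1][c:4](=[O:7])[c:9]1C1CCCC1`

One class holds both reactions shown: taken from left to right as drawn, either one is a [4+2] cycloaddition of an alpha-oxoketene with an alkyne to a 4H-pyran-4-one.

The trifluoromethyl member and the cyclopentyl member differ at a single place: the trifluoromethyl member has a trifluoromethyl group on C9 where the cyclopentyl member has a cyclopentyl ring. On the left-hand side of each reaction stand two molecules: the alpha-oxoketene, in which C9 carries the ketone carbon C2 with its oxygen O6 and is double-bonded to the ketene carbon C4 with its oxygen O7, and the alkyne, with its triple bond C3-C1. On the right-hand side stands one molecule, built around a six-membered ring. The right-hand side has two bonds that the left-hand side lacks: O6-C3 forms, and C4-C1 forms. No link between two atoms is gone, but four bonds are drawn differently: O6-C2 drops to a single bond, C9-C4 drops to a single bond, C2-C9 rises to a double bond, and C3-C1, triple on the left, is double on the right. The changed group stands on C9 on both sides. C9 is an atom whose bonds change, and it is next to C4, one end of the new bond C4-C1, while the new bond O6-C3 is further off.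

The level B3LYP-D3(BJ)/def2-SVP and electronic energy are common to the four reaction energies; for both members the reaction energy is taken between the separate, relaxed molecules of the two sides, right-hand side less left-hand side; reaction energies are ranked with their signs, the more negative being the lower, and not ranked at 1.0 kcal/mol or less apart; the structures of reactants and products were optimised once, in the gas phase, and both media use them.

Taken in the gas phase, the reaction energy is -63.4 kcal/mol in the trifluoromethyl member's case and -65.6 kcal/mol in the cyclopentyl member's, so that the cyclopentyl member lies 2.2 kcal/mol lower.

For the reaction energy in a conductor-like polarizable continuum model of acetonitrile the calculation returns -64.5 kcal/mol for the trifluoromethyl member and -64.1 kcal/mol for the cyclopentyl member; with a difference of 0.4 kcal/mol no lower member is named.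

On paper, the cyclopentyl member's reaction forwards and the trifluoromethyl member's backwards add up to an exchange, whose energy is the cyclopentyl member's reaction energy less the trifluoromethyl member's.

On going from the gas phase to the conductor-like model of acetonitrile the reaction energy of the trifluoromethyl member shifts by -1.1 kcal/mol, the one of the cyclopentyl member by +1.5 kcal/mol; the difference was -2.2 kcal/mol and becomes +0.4 kcal/mol: a change of 2.6 kcal/mol.

Within the class (333 counted pairs from 229 reactions), by size, reaction energies shift by 0.9 kcal/mol in the median and differences change by 0.4 kcal/mol; eight in ten differences change by no more than 1.1 kcal/mol; a lower member can be named in the gas phase in 217 pairs: in the conductor-like model of acetonitrile the same member is lower in 196, the other in 1, and the call is too close in 20; this pair was itself counted.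

Looking ahead to the next pair of this class, carry the difference in the gas phase over unchanged; eight times out of ten the difference in the conductor-like model of acetonitrile lies within 1.1 kcal/mol of that; the lower member stays the lower in 196 of 217 pairs that can be ranked; for a single reaction energy the median shift is 0.9 kcal/mol, two times the difference's 0.4 kcal/mol or more; the 1.1 kcal/mol reflects how the differences scatter, not how accurate the continuum model is.

This pair: a change of 2.6 kcal/mol in the difference, outside the 1.1 kcal/mol that covers eight pairs in ten; the cyclopentyl member lies lower in the gas phase, while in the conductor-like model of acetonitrile no lower member can be named.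

How often such an estimate holds was counted on some computed cases of the class; for further cases it may hold less often.

The gas-phase reaction energies are better taken from ωB97M-V/def2-TZVP, which on the same geometries gives -56.4 kcal/mol for the trifluoromethyl member and -58.8 kcal/mol for the cyclopentyl member.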